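`Cl[C:3]#[N+:1][N-:4]c1ccccc1.COC(=O)OC[C:7]#[CH:2]>>COC(=O)OC[c:7]1[n:4](-c2ccccc2)[n:1][c:3](Cl)[cH:2]1`

`c1ccc([N-:4][N+:1]#[CH:3])cc1.COC(=O)OC[C:7]#[CH:2]>>COC(=O)OC[c:7]1[n:4](-c2ccccc2)[n:1][cH:3][cH:2]1`

Each of the two reactions drawn here, read from left to right, is a 1,3-dipolar cycloaddition of a nitrile imine to an alkyne.

One substituent separates the two reactions: on C3 of the nitrile imine, the chloro member carries a chlorine atom and the hydrogen member a hydrogen atom. Everything else in the drawings is common to both. The nitrile imine is a chain of three atoms, C3, N1 and N4: C3 is triple-bonded to N1, N1 bears the formal positive charge, and N4 bears the formal negative charge and a phenyl group. Its partner is a terminal alkyne with a triple bond between C2, which bears a hydrogen atom, and C7, which bears a methylene group; that methylene group is linked through oxygen to a methyl carbonate group. In both members two new bonds form, C3-C2 and N4-C7, so the chain of three atoms and the two alkyne carbons close into a ring of five atoms. Neither reaction breaks a bond outright: C3-N1 and C2-C7, each drawn triple in the reactants, remain as bonds of that ring. The changed group stands directly on C3, an atom that gains a bond. The products are pyrazoles, with the ring running N4, N1, C3, C2, C7. N4 keeps the phenyl group, C7 holds the carbonate side chain, C2 holds a hydrogen atom, and C3 holds the chlorine atom in the chloro member's product and a hydrogen atom in the hydrogen member's product.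

Every barrier below is an electronic energy in the gas phase; at 1.0 kcal/mol or less a gap counts as too close to call; a barrier means, for both members, the height above the separated molecules; one set of geometries, from B3LYP-D3(BJ)/def2-SVP, serves both levels.

The chloro member's barrier stands at 4.3 kcal/mol and the hydrogen member's at 7.4 kcal/mol at M06-2X/def2-TZVP: the two lie 3.1 kcal/mol apart, and the chloro member has the lower barrier.

At ωB97M-V/def2-TZVP, the chloro member has a barrier of 2.8 kcal/mol and the hydrogen member one of 5.9 kcal/mol; the gap is 3.1 kcal/mol, and the lower barrier is the chloro member's.

Set against M06-2X/def2-TZVP, ωB97M-V/def2-TZVP moves the chloro member's barrier by -1.5 kcal/mol and the hydrogen member's by -1.5 kcal/mol; the gap, the hydrogen member's barrier less the chloro member's, stays at +3.1 kcal/mol: unchanged to the tenth.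

Taking the counted pairs of the class together, 97 pairs of 120 reactions, a gap moves by 0.2 kcal/mol in the median where a barrier moves by 1.6 kcal/mol (sizes alone), and by 0.6 kcal/mol or less in eight pairs of ten; where the gap is called at M06-2X/def2-TZVP, in 60 pairs, the order holds at ωB97M-V/def2-TZVP in 56, turns in none and is too close to call in 4; this pair is one of those counted.

For a further pair of this class, carry the gap over from M06-2X/def2-TZVP to ωB97M-V/def2-TZVP unchanged and allow 0.6 kcal/mol, which covers eight cases of ten; against a gap's 0.2 kcal/mol, a barrier's own median move is 1.6 kcal/mol: twice as much or more; the 0.6 kcal/mol comes from the spread of the gaps' moves and says nothing of the error of either level.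

This pair's own move of the gap, 0.0 kcal/mol, lies within the 0.6 kcal/mol that covers eight cases of ten; the chloro member has the lower barrier at M06-2X/def2-TZVP and at ωB97M-V/def2-TZVP alike: the order holds.

How often such an estimate holds was counted on some computed cases of the class; for further cases it may hold less often.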